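Let us start with what stands on the board, `C[c:2]1c[cH:9][cH:11][cH:8][c:5]1[O:3][CH2:1][CH:12]=[CH2:10]`. O3 links the ring carbon C5 to the methylene C1 of an allyl group, and C12 and C10 carry that group's double bond. On one side of C5 sits C2, which bears a methyl group; on the other side sits C8, which bears a hydrogen. In the product `C[C:2]1=C[CH:9]=[CH:11][C@@H:8]([CH2:10][CH:12]=[CH2:1])[C:5]1=[O:3]` the allyl group hangs on C8 through C10. So C8-C10 forms and O3-C1 breaks. C5-O3 rises to a double bond, C1-C12 rises to a double bond, and C12-C10 drops to a single bond. The reacting atoms O3, C1, C12, C10, C8 and C5 close a ring of six at the transition state, in the chair shape.

What would one guess from this alone? The forecaster reasoned that the ring's cyclic conjugation must be disturbed on the way up, so the barrier should be high. It thought that the cyclic six-electron arrangement would keep the cost under that of plain homolysis. The methyl group on C2 was expected to matter little for barrier or reaction energy. For the product, the forecaster argued that the lost ring stabilisation would be offset in part by a strong carbonyl and a new carbon-carbon bond, so the step should be mildly uphill.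

Now we need a convention: unless something else is named, an energy here is an electronic energy at ωB97M-V/def2-TZVP on geometries from B3LYP-D3(BJ)/def2-SVP in the gas phase, and a barrier is counted from the reactant at its lowest located minimum. The calculation gives a 39.8 kcal/mol barrier in electronic energy above the reactant at its lowest located minimum at ωB97M-V/def2-TZVP//B3LYP-D3(BJ)/def2-SVP in the gas phase. On the height, the blind forecast of 32.0 kcal/mol for the barrier in electronic energy above the reactant at its lowest located minimum at ωB97M-V/def2-TZVP//B3LYP-D3(BJ)/def2-SVP in the gas phase came out 7.8 kcal/mol too low. For the other side of the step the calculation gives a reaction energy of 8.3 kcal/mol in electronic energy between the separate, relaxed molecules of the two sides at ωB97M-V/def2-TZVP//B3LYP-D3(BJ)/def2-SVP in the gas phase, and the blind forecast of 6.0 kcal/mol for the reaction energy in electronic energy between the separate, relaxed molecules of the two sides at ωB97M-V/def2-TZVP//B3LYP-D3(BJ)/def2-SVP in the gas phase came out 2.3 kcal/mol too low.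

We walk through the kinds of energy next. With vibrations in their ground state, going from electronic energy to electronic energy with zero-point energy lowers the barrier by 1.5 kcal/mol. With thermal terms, going from electronic energy to enthalpy lowers the barrier by 1.8 kcal/mol. The free energy of activation is the difference in free energy between the saddle point and the starting minimum, thermal and entropic terms included. Here the calculation gives a 39.3 kcal/mol barrier in free energy (harmonic, 1 atm) above the reactant at its lowest located minimum at ωB97M-V/def2-TZVP//B3LYP-D3(BJ)/def2-SVP in the gas phase, and going from electronic energy to free energy (harmonic, 1 atm) moves the barrier by 0.5 kcal/mol, which counts as about the same. Treating the soft vibrations differently, we get a 38.8 kcal/mol barrier in free energy (low modes after Grimme, 1 atm) above the reactant at its lowest located minimum at ωB97M-V/def2-TZVP//B3LYP-D3(BJ)/def2-SVP in the gas phase. At the other standard state we get a 39.3 kcal/mol barrier in free energy (harmonic, 1 M) above the reactant at its lowest located minimum at ωB97M-V/def2-TZVP//B3LYP-D3(BJ)/def2-SVP in the gas phase.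

Then the starting point of the count. Following the path back from the saddle point, the calculation gives a 37.0 kcal/mol barrier in electronic energy above the minimum at the reactant end of the path at ωB97M-V/def2-TZVP//B3LYP-D3(BJ)/def2-SVP in the gas phase.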